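The two reactants are `C=C[N:7]=[N+:8]=[N-:9]` and `C[C:1](C)=[CH2:6]`. In the first, a chain of three nitrogen atoms runs from N7 through N8 to N9; N7 carries a vinyl group, N8 is drawn with a positive formal charge and N9, the free end, with a negative one. In the second, C1 carries two methyl groups and is doubly bonded to C6, a methylene end with nothing but hydrogen on it.

Which bonds must change to reach `C=C[N:7]1[N:8]=[N:9][C:1](C)(C)[CH2:6]1`? N7-C6 forms and N9-C1 forms, so the substituted nitrogen meets the methylene carbon and the terminal nitrogen meets the carbon with the two methyl groups. C6-C1 drops to a single bond, and N7-N8 drops to a single bond as well. The product as drawn is a ring of five atoms, in which the vinyl group stays on N7 and both methyl groups stay on C1.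

What shape does the saddle point have? There the reacting atoms form a ring of five atoms.

How high is the barrier? An energy needs its convention stated: the level is B3LYP-D3(BJ)/def2-SVP in the gas phase and the energies are given in electronic energy, unless something else is named; a barrier is counted from the separated molecules. At the geometry's own level the computed result is a barrier in electronic energy above the separated molecules at B3LYP-D3(BJ)/def2-SVP in the gas phase that comes to 15.3 kcal/mol. The step ends with a reaction energy in electronic energy between the separate, relaxed molecules of the two sides at B3LYP-D3(BJ)/def2-SVP in the gas phase that comes to -31.3 kcal/mol.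

What do single points at other levels make of the same step? Take the other basis sets in turn. One of them yields a barrier in electronic energy above the separated molecules at B3LYP-D3(BJ)/6-31G(d)//B3LYP-D3(BJ)/def2-SVP in the gas phase that comes to 14.2 kcal/mol. Against the geometry's own level, in electronic energy in the gas phase, the change from B3LYP-D3(BJ)/def2-SVP to B3LYP-D3(BJ)/6-31G(d)//B3LYP-D3(BJ)/def2-SVP lowers the barrier, counted from the separated molecules, by 1.1 kcal/mol. For the whole step it returns a reaction energy in electronic energy between the separate, relaxed molecules of the two sides at B3LYP-D3(BJ)/6-31G(d)//B3LYP-D3(BJ)/def2-SVP in the gas phase that comes to -32.8 kcal/mol.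

And the next basis set? Here the calculation finds a barrier in electronic energy above the separated molecules at B3LYP-D3(BJ)/def2-TZVP//B3LYP-D3(BJ)/def2-SVP in the gas phase that comes to 19.2 kcal/mol. As a shift, in electronic energy in the gas phase, the change from B3LYP-D3(BJ)/def2-SVP to B3LYP-D3(BJ)/def2-TZVP//B3LYP-D3(BJ)/def2-SVP raises the barrier, counted from the separated molecules, by 3.9 kcal/mol. Beside it stands a reaction energy in electronic energy between the separate, relaxed molecules of the two sides at B3LYP-D3(BJ)/def2-TZVP//B3LYP-D3(BJ)/def2-SVP in the gas phase that comes to -25.2 kcal/mol.

What comes of the remaining level, which differs from the others in both parts of its name? On the same geometries this level has a barrier in electronic energy above the separated molecules at ωB97X-D/6-311+G(d,p)//B3LYP-D3(BJ)/def2-SVP in the gas phase that comes to 21.0 kcal/mol. For the whole step it has a reaction energy in electronic energy between the separate, relaxed molecules of the two sides at ωB97X-D/6-311+G(d,p)//B3LYP-D3(BJ)/def2-SVP in the gas phase that comes to -35.1 kcal/mol. Set against the starting level, in electronic energy in the gas phase, the change from B3LYP-D3(BJ)/def2-SVP to ωB97X-D/6-311+G(d,p)//B3LYP-D3(BJ)/def2-SVP raises the barrier, counted from the separated molecules, by 5.8 kcal/mol.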